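`COc1ccc([C:2]2=[CH:3][C:7](=O)[C@@H:9]2OC)cc1`

The four ring carbons of the reactant each carry something different. C2 bears an aryl ring with a methoxy group at its para position. C3 bears one hydrogen and is joined to C2 by the ring double bond. C7 is the carbonyl carbon. C9 is the saturated ring carbon, and it bears a methoxy group and one hydrogen. The reaction as drawn is `COc1ccc([C:2]2=[CH:3][C:7](=O)[C@@H:9]2OC)cc1>>COc1ccc(/[C:2]([CH:3]=[C:7]=O)=[CH:9]/OC)cc1`. C7 and C9 are neighbours in the ring, and C7-C9 breaks. Reading the two sides against each other, C3-C2 drops to a single bond, C2-C9 rises to a double bond, and C7-C3 rises to a double bond. The methoxy group stays on C9 and the aryl ring stays on C2.

As drawn, from left to right, this step is an electrocyclic ring opening of a cyclobutenone to a vinylketene.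

From these structures one would expect the opening of the four-membered ring to drive the step. The forecaster expected the methoxy group on C9 to ease the loosening of C7-C9 by rotating outward, but mistook the direction: the drawn product has this group cis to C3, so it rotates inward. On the forecaster's reading, the aryl group on C2 should help too, though less than the methoxy group. On that same reading, these features should keep the barrier moderate. The forecaster reasoned that the loss of carbonyl conjugation would leave the step roughly thermoneutral. A near-thermoneutral step should place the transition state roughly midway along the path. The forecaster expected a single concerted motion with no intermediate.

The path itself can now be followed. Unless something else is named, an energy here is an electronic energy at B3LYP-D3(BJ)/def2-SVP in the gas phase, and a barrier is counted from the minimum at the reactant end of the path. The charges are IAO charges and the bond orders are of Wiberg's kind, in the IAO basis.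

The bond to look at along the path is C7-C9. 22% into the stretch of the path in which the bonds change, the electronic energy at B3LYP-D3(BJ)/def2-SVP in the gas phase stands at 23.4 kcal/mol above the minimum at the reactant end of the path; C7-C9 is 1.85 Å long (bond order 0.71).

Where does the transition state lie? The transition state comes at 52% of the stretch of the path in which the bonds change. The blind forecast that the transition state would be central holds: judged by how far the bond changes have come, the transition state is central.

How high is the climb? It comes out as a barrier in electronic energy above the minimum at the reactant end of the path at B3LYP-D3(BJ)/def2-SVP in the gas phase that comes to 33.5 kcal/mol. Beside it stands a barrier in electronic energy above the minimum at the reactant end of the path at ωB97M-V/def2-TZVP//B3LYP-D3(BJ)/def2-SVP in the gas phase that comes to 37.6 kcal/mol. The blind forecast of 24.0 kcal/mol for the barrier in electronic energy above the minimum at the reactant end of the path at B3LYP-D3(BJ)/def2-SVP in the gas phase was 9.5 kcal/mol too low.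

Now the form of the path as a whole. The blind forecast that the path would run in one stage holds: the path runs in one stage.

Past the saddle point, C7-C9 is again the bond to look at. 75% into the stretch of the path in which the bonds change, the electronic energy at B3LYP-D3(BJ)/def2-SVP in the gas phase stands at 28.3 kcal/mol above the minimum at the reactant end of the path; C7-C9 is 2.34 Å long (bond order 0.18). At 75% of that stretch the path is not yet at its end: the energy there lies 24.3 kcal/mol above the minimum at the product end of the path. The calculation gives a 4.0 kcal/mol reaction energy in electronic energy between the minima at the two ends of the path at B3LYP-D3(BJ)/def2-SVP in the gas phase.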